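The bonds to be made in `C[C-:8](C)[N+:2]#[CH:9].N#CC[N:3]=[CH2:5]>>C[C:8]1(C)[N:2]=[CH:9][CH2:5][N:3]1CC#N` are C9-C5 and C8-N3. The step drawn here, read from left to right, is a 1,3-dipolar cycloaddition of a nitrile ylide to an imine. Partner A is `[CH:9]#[N+:2][C-:8](C)C`, which bears N2, C8 and C9, and partner B is `[CH2:5]=[N:3]CC#N`, which bears N3 and C5.

Now read the drawing with me. In partner A, N2 stands between C8 and C9. C8 carries two methyl groups and C9 carries one hydrogen. In partner B, C5 is a methylene end, doubly bonded to N3, and N3 also bears a cyanomethyl group. As for what gives way, C5-N3 drops to a single bond and N2-C9 drops from a triple to a double bond. C9 reaches C5 and C8 reaches N3, so a ring closes through N2. Count the ring atoms in the product and you get a five-membered ring.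

That leaves you with some open questions. How long are the new bonds at the saddle point? How far has each one come? Which partner gives electrons, what does it cost to bend each partner into shape, and how high is the climb?

Begin with the geometry. The computed saddle point has 2.19 Å for C9-C5 and 2.62 Å for C8-N3 at the transition state. Set those beside the closed ring, which has a C9-C5 distance of 1.51 Å at the product end of the path and a C8-N3 distance of 1.49 Å.

How far along is that in terms of bonding? One definition comes in here: bond orders are Wiberg bond orders in the IAO basis and charges are IAO charges, at B3LYP-D3(BJ)/def2-SVP. The bond order of C8-N3 at the transition state, 0.14, is smaller than that of C9-C5, 0.34. C9-C5 stands at 30% of its change in bond order at the transition state, and C8-N3 stands at 14% of its change in bond order. And the bonds already present in the partners? At this point you find C5-N3 with a bond order of 1.65 and N2-C8 with a bond order of 1.51. Where does that place the saddle point between the two ends? This is an early transition state, and the path has a single stage.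

Which way do the electrons go? Partner A has given up 0.24 e of charge at the transition state, and partner B has taken up 0.24 e of charge at the transition state.

Before you look at any energies, fix how to read them: unless the sentence names something else, read every energy as electronic energy at ωB97M-V/def2-TZVP on geometries from B3LYP-D3(BJ)/def2-SVP in the gas phase and every barrier as measured from the complex of the two partners. Take the frontier orbitals of the two partners. The gap from the HOMO of partner B to the LUMO of partner A at B3LYP-D3(BJ)/def2-SVP, 7.6 eV, is larger than the gap from the HOMO of partner A to the LUMO of partner B at B3LYP-D3(BJ)/def2-SVP, 4.3 eV.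

What does the bending cost? The electronic distortion energy of partner A at B3LYP-D3(BJ)/def2-SVP in the gas phase, 7.4 kcal/mol, and that of partner B, 6.7 kcal/mol, are about the same. Once the two distorted partners meet, the calculation has an electronic interaction energy of -18.3 kcal/mol between the two distorted partners at the transition state at B3LYP-D3(BJ)/def2-SVP in the gas phase.

So how high is the climb? In the calculation, level after level on the same structures (the saddle point and the minima on both sides, from B3LYP-D3(BJ)/def2-SVP), the barrier in electronic energy above the complex of the two partners in the gas phase reads 3.2 kcal/mol at B3LYP-D3(BJ)/def2-SVP, 4.1 kcal/mol at B3LYP-D3(BJ)/def2-TZVP, 3.5 kcal/mol at M06-2X/6-31G(d), 5.1 kcal/mol at ωB97X-D/6-311+G(d,p) and 4.9 kcal/mol at ωB97M-V/def2-TZVP.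

And where does the step end? The computed path finishes with a reaction energy of -63.6 kcal/mol between the minima at the two ends of the path, in electronic energy at ωB97M-V/def2-TZVP//B3LYP-D3(BJ)/def2-SVP in the gas phase.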